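`C[C:4]1=[CH:5][CH:8]=[CH:6]C1.N#C[C:9]#[CH:2]`

A methyl group sits on C4 of methylcyclopentadiene, `C[C:4]1=[CH:5][CH:8]=[CH:6]C1`, and a methylene carbon links C4 to C6 in this five-membered carbon ring, while C5, C8 and C6 each carry one hydrogen. The ring double bonds are C4-C5 and C8-C6, joined through the single bond C5-C8, so the ends of the diene are C4 and C6. In cyanoacetylene, `N#C[C:9]#[CH:2]`, a cyano group sits on C9 and one hydrogen on C2, the two carbons of the triple bond C2-C9. Each partner therefore has two unlike ends: methyl and hydrogen on the diene, cyano and hydrogen on the alkyne. The step as drawn is `C[C:4]1=[CH:5][CH:8]=[CH:6]C1.N#C[C:9]#[CH:2]>>C[C@:4]12C[C@H:6]([CH:8]=[CH:5]1)[C:9](C#N)=[CH:2]2`. The step drawn here, read from left to right, is a Diels-Alder reaction with an alkyne as the dienophile. Two bonds form, C4-C2 and C6-C9. This pairing joins the methyl-bearing C4 to the hydrogen-bearing C2, and the hydrogen-bearing C6 to the cyano-bearing C9. C5-C8 rises to a double bond. C4-C5 drops to a single bond, and so does C8-C6. C2-C9, a triple bond in the alkyne, is a double bond in the product. The product is bicyclic, with the methylene carbon as a bridge between C4 and C6. C4 now bears the methyl group, the methylene carbon, C5 and C2, and no hydrogen; C6 bears one hydrogen, the methylene carbon, C8 and C9. Both are stereocentres as drawn. The geometries come from B3LYP-D3(BJ)/def2-SVP; the barriers, electronic energies in the gas phase, count from the separated molecules. Between M06-2X/def2-TZVP and ωB97M-V/def2-TZVP this step's barrier moves by +0.1 kcal/mol: from 15.3 kcal/mol to 15.4 kcal/mol. Eight of ten of the 78 steps of its class computed alike show a move between -0.5 kcal/mol and +0.7 kcal/mol, with a median of +0.1 kcal/mol: this step lies inside that span. Between M06-2X/def2-TZVP and ωB97M-V/def2-TZVP the class's median move is small, +0.1 kcal/mol: on a next step of this class computed alike it is the allowance that counts: 0.6 kcal/mol around the barrier at M06-2X/def2-TZVP with the median added, as in eight of ten or more of these steps. For this step the sum is 15.4 kcal/mol and the barrier at ωB97M-V/def2-TZVP 15.4 kcal/mol: 0.0 kcal/mol apart, within the allowance; with nothing added the two barriers lie 0.1 kcal/mol apart; this step is one of the 78 steps counted.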